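Let us start with what the forecaster has in front of it, and what it lacks. It has the two drawn structures, `[CH3:3]/[N:9]=[C:5]1/CCO1` on the left and `[CH2-]NC1=[O+]CC1` on the right, the list of bonds that change, and the method. It has no energy, no length and no charge from the calculation.

What do the drawings say? A four-membered ring holds the oxygen and C5. C5 carries a double bond to N9 outside the ring, and N9 carries the methyl carbon C3. In the step, C3-H3 breaks and N9-H3 forms. C3 and N9 are direct neighbours, so the hydrogen crosses one bond, and H3, C3 and N9 make up a ring of three atoms at the transition state. In the product as drawn, C3 bears a formal negative charge and the ring oxygen a formal positive one.

From here the forecaster reasoned toward a height. It reasoned that the three-atom arrangement would force a very acute angle at the bridging hydrogen, and it expected that to be costly. The forecaster argued, mistakenly, that the negative charge on C3 would have no neighbouring group to spread into; in fact the product is an azomethine ylide, in which that charge can spread through N9 onto C5. It thought that the positive charge on the ring oxygen would be only partly relieved by the nitrogen lone pair. The product should therefore lie very high above the reactant, and the transition state was expected to sit close to it in energy and in geometry. For the lengths, the forecaster pictured C3-H3 stretched past the midpoint of its breaking, and it expected N9-H3 to be already fairly short.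

Now we bring in the calculation, geometry ahead of energy. At the start it gives C3-H3 at 1.10 Å at the reactant end of the path, and at the other end N9-H3 at 1.02 Å at the product end of the path. Between these, the saddle point shows 1.13 Å for N9-H3 and 1.49 Å for C3-H3 at the transition state. A word on bookkeeping: the charges are IAO charges and the bond orders are of Wiberg's kind, in the IAO basis. The calculation finds that the two forming and breaking bonds have made 67% of their change in bond order on average at the transition state. The charges at the saddle point show C3 with a charge of -0.42 e and H3 with a charge of 0.30 e. As for the course of the change, along the path the bonds change in one stage.

For the energies we need a convention: what follows is electronic energy at B3LYP-D3(BJ)/def2-SVP in the gas phase wherever nothing else is named, with each barrier counted from the minimum at the reactant end of the path. The calculation gives a reaction energy of 49.3 kcal/mol in electronic energy between the minima at the two ends of the path at B3LYP-D3(BJ)/def2-SVP in the gas phase. For the climb it gives a 79.4 kcal/mol barrier in electronic energy above the minimum at the reactant end of the path at B3LYP-D3(BJ)/def2-SVP in the gas phase. At this level, the transition state lies further above the product in energy than the forecaster expected.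

We go through the guesses one at a time. On the forming bond, the blind forecast of 1.24 Å for N9-H3 at the transition state came out 0.11 Å too long, which counts as a hit. On the breaking bond, the forecast of 1.47 Å for C3-H3 came out 0.02 Å too short, which counts as a hit. On where the saddle point lies along the path, the blind forecast that the transition state would be late holds: this is a late transition state. On the height, the blind forecast of 66.0 kcal/mol for the barrier in electronic energy above the minimum at the reactant end of the path at B3LYP-D3(BJ)/def2-SVP in the gas phase came out 13.4 kcal/mol too low.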